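Which bonds have to be made and broken in `Clc1ccccc1/[CH:2]=[CH:5]\[CH2:7][N:4]=[N+:8]=[N-:1]>>Clc1ccccc1[C@@H:2]([N:1]=[N+:8]=[N-:4])[CH:5]=[CH2:7]`?

As drawn, from left to right, this step is a [3,3]-sigmatropic shift of an allylic azide (Winstein rearrangement).

N1-C2 has to form and N4-C7 has to break. Both bonds belong to one molecule.

What is the starting molecule? It is an allylic azide built on a chain of three carbons, C2, C5 and C7. C7 is a methylene carbon that bears the azide through N4. The azide runs N4, N8, N1, with the formal plus charge on N8 and the formal minus charge on N1. C5-C2 is the double bond of the chain, and C2 and C5 each carry one hydrogen. C2 also bears a chlorophenyl group, its chlorine on the ring carbon next to the one joined to C2; as drawn, this group and C7 stand cis across the double bond.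

What is new in the product? C5-C2 drops to a single bond and C7-C5 rises to a double bond, which gives a vinyl group with C7 as its methylene end. C2 now bears its hydrogen, the aryl group, C5 and N1, and it is a stereocentre as drawn. The azide hangs on N1, and the formal minus charge stands on N4, its free end.

B3LYP-D3(BJ)/def2-SVP, gas phase, for energies, geometries and harmonic frequencies alike; in this class one molecule passes through the saddle point, and both barriers count from the reactant at its lowest located minimum.

Vibrations keep half a quantum each even at absolute zero: the zero-point energy; its change on the way to the saddle point goes into the barrier.

This step's barrier: 27.5 kcal/mol in electronic energy, 26.1 kcal/mol with zero-point energy; the correction is -1.4 kcal/mol.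

Over 71 counted steps of the class: a median correction of -1.4 kcal/mol, -1.6 kcal/mol to -1.1 kcal/mol for four in five; this step's correction lies inside that range.

For a further step of the class: its electronic barrier less 1.4 kcal/mol, margin 0.3 kcal/mol: enough in at least four of five counted steps.

Here: 27.5 kcal/mol less 1.4 kcal/mol leaves 26.1 kcal/mol, against 26.1 kcal/mol computed: 0.0 kcal/mol apart, inside the margin.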